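Picture yourself in the forecaster's seat. What could it see? The reactant `C/[CH:3]=[C:4](/O)[N:5](N)[CH2:6]O`, the product `C[C@@H:3](/[C:4](O)=[N:5]/N)[CH2:6]O`, the list of bonds that change, and the method to be used. What could it not see? Any number from the calculation.

Read the drawings with me. In the reactant C6, the carbon of the hydroxymethyl group, is bonded to N5, and C3 and C4 share a double bond. In the product C6 is bonded to C3, and the double bond stands between C4 and N5. So C6-N5 breaks and C3-C6 forms. C3-C4 drops to a single bond, and C4-N5 rises to a double bond. The reacting atoms C3, C4, N5 and C6 make a ring of four atoms at the saddle point.

How did the forecaster argue from there? The forecaster reasoned that a saturated carbon shifting over three atoms is a symmetry-disfavoured migration. It thought that such a migrating carbon offers nothing to soften this, so the barrier should be very high. The forecaster argued that the hydroxyl group on C4 and the amino group on N5 feed electron density into the enamine, and that this would make C3 a good nucleophilic partner. It reasoned that the hydroxyl group on C6 would help the migrating carbon to tolerate charge. The forecaster concluded that some charge separation would ease the barrier a little, but it thought that the gas phase would accommodate such charge poorly. On geometry, both partial bonds were expected to be long and alike in extent, with the forming bond expected to be the longer of the two. The transition state should then be central.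

Now to what the calculation gives, geometry to begin with. The saddle point has C6-N5 at 2.21 Å and C3-C6 at 2.58 Å at the transition state. For the next numbers you need a convention: charges are IAO charges and bond orders are Wiberg bond orders in the IAO basis, at B3LYP-D3(BJ)/def2-SVP on the data set's geometries. The calculation gives a C6-N5 bond order of 0.34 at the transition state and a C3-C6 bond order of 0.30. How far has each bond changed? In shares of the change, C6-N5 has made 66% of its change in bond order, and C3-C6 has made 30% of its change in bond order. At the transition state, C3-C6 is less advanced than C6-N5. For the pair, the two forming and breaking bonds have made 48% of their change in bond order on average at the transition state. The other two bonds of the ring show a C3-C4 bond order of 1.33 and a C4-N5 bond order of 1.47. Where does the charge sit? The calculation puts a charge of 0.03 e on C6, a charge of -0.34 e on C3 and a charge of -0.25 e on N5.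

How high is the barrier? A word on conventions: what follows is electronic energy at B3LYP-D3/TZVP in the gas phase wherever nothing else is named, with each barrier counted from the reactant as the data set optimised it on its own. The RGD1 data set gives the energies, at B3LYP-D3/TZVP; ours, on the set's geometries, are the bond orders and charges, at B3LYP-D3(BJ)/def2-SVP; the set assigned the saddle point to this reaction with a trained classifier, and it reports no path followed from it at a DFT level. The data set lists this step in the opposite direction: the side told here as the reactant is the one that it lists as the product, and the barrier told here is counted from the data set's own energies of the saddle point and of that side. For the climb the calculation gives a barrier in electronic energy at B3LYP-D3/TZVP in the gas phase (above the reactant as the data set optimised it on its own) that comes to 70.6 kcal/mol. Between the two sides it gives a -17.6 kcal/mol reaction energy in electronic energy at B3LYP-D3/TZVP in the gas phase (between the molecules of the two sides, each as the data set optimised it on its own). For the way back it gives a reverse barrier in electronic energy at B3LYP-D3/TZVP in the gas phase (above the product as the data set optimised it on its own) that comes to 88.2 kcal/mol.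

Now take the verdicts item by item. On the barrier: the blind forecast of 48.0 kcal/mol for the barrier in electronic energy at B3LYP-D3/TZVP in the gas phase (above the reactant as the data set optimised it on its own) came out 22.6 kcal/mol too low. On the breaking bond: the blind forecast of 2.05 Å for C6-N5 at the transition state came out 0.16 Å too short. On the forming bond: the forecast of 2.20 Å for C3-C6 came out 0.38 Å too short. On the position of the saddle point: the blind forecast that the transition state would be central holds: the transition state is central.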